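Take the structures as drawn and look at the groups on and next to the reacting atoms: `C[Si](C)(C)[N:3]=[N+:6]=[N-:2].OC[C:5]#[CH:4]>>C[Si](C)(C)[n:3]1[n:6][n:2][c:5](CO)[cH:4]1`. As drawn, from left to right, this step is a 1,3-dipolar cycloaddition of an azide to an alkyne.

What do you have on the left? The azide is a chain of three nitrogens, N3, N6 and N2. N3 carries a silicon atom, and that silicon carries three methyl groups: this end of the chain holds a trimethylsilyl group. N6, in the middle, bears the formal plus charge. N2, at the other end, bears the formal minus charge and carries no substituent. The alkyne is a short molecule with a carbon-carbon triple bond between C4 and C5. What sits on those two carbons? C4 is the terminal carbon and bears one hydrogen. C5 bears a methylene group, and that methylene bears a hydroxyl group: a hydroxymethyl group stands right on the triple bond.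

Which bonds change? Two new bonds form, and the labels tell you where. N3-C4 forms between the silicon-bearing nitrogen and the terminal carbon. N2-C5 forms between the other end of the azide and the carbon with the hydroxymethyl group. N3-N6 and N6-N2, drawn as double bonds in the azide, and C4-C5, drawn as a triple bond in the alkyne, all become bonds of a ring.

What is new on the right? A five-membered ring of N3, N6, N2, C5 and C4. The ring carries no formal charge and no substituent on N6 or N2; N3 now bears the trimethylsilyl group, C4 its hydrogen and C5 the hydroxymethyl group.

Electronic energies in the gas phase, barriers from the separated molecules; both levels on geometries from B3LYP-D3(BJ)/def2-SVP. The barrier of this step: 22.4 kcal/mol at M06-2X/def2-TZVP; 20.1 kcal/mol at ωB97M-V/def2-TZVP; the move, -2.3 kcal/mol. Over 125 steps of the class, computed alike, that change has a median of -2.7 kcal/mol; its middle eight tenths run from -3.2 kcal/mol to -2.3 kcal/mol: this step lies at the upper edge of that span. A next step of this class computed alike: its barrier at M06-2X/def2-TZVP plus the class's median, give or take 0.5 kcal/mol, is what to expect at ωB97M-V/def2-TZVP: it held in eight of ten or more of these steps. For this step too the sum came within the allowance: 19.7 kcal/mol, 0.4 kcal/mol from its barrier at ωB97M-V/def2-TZVP.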